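Which bonds have to be made and broken in `Clc1cccc([C:11](/[CH:5]=[CH:4]\[CH:10]=[CH2:8])=[CH:1]/[CH:7]=[CH2:3])c1>>Clc1cccc([C:11]2=[CH:5]/[CH:4]=[CH:10]\[CH2:8][CH2:3]/[CH:7]=[CH:1]\2)c1`? C8-C3 forms, and no bond breaks. That new bond closes a ring of eight atoms: C11, C5, C4, C10, C8, C3, C7 and C1. Look at C8-C10, C4-C5, C7-C3 and C11-C1: each drops to a single bond. Now look at C10-C4, C5-C11 and C1-C7: each rises to a double bond. The benzene ring with its chlorine stays on C11 throughout.

As drawn, from left to right, this step is an 8 pi electrocyclic ring closure of an octatetraene.

The barrier is counted from the lowest conformer of the tetraene; the reactant end of the computed path is a coiled form of the chain that lies above that conformer, so a height counted from that end is smaller and is not the barrier of the reaction.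

You now have one saddle point and a set of questions. How high is it? Which kind of energy are you quoting? Which level of theory? What happens to the number when you change either one?

Let us fix the convention: unless the sentence names something else, read every energy as electronic energy at ωB97M-V/def2-TZVP on geometries from B3LYP-D3(BJ)/def2-SVP in the gas phase and every barrier as measured from the reactant at its lowest located minimum. Start from the bare electronic energy, where the step has a barrier that comes to 16.6 kcal/mol in electronic energy above the reactant at its lowest located minimum at ωB97M-V/def2-TZVP//B3LYP-D3(BJ)/def2-SVP in the gas phase.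

What about zero-point energy? With it, the step has a barrier that comes to 17.4 kcal/mol in electronic energy with zero-point energy above the reactant at its lowest located minimum at ωB97M-V/def2-TZVP//B3LYP-D3(BJ)/def2-SVP in the gas phase. Going from electronic energy to electronic energy with zero-point energy at B3LYP-D3(BJ)/def2-SVP in the gas phase moves the barrier, counted from the reactant at its lowest located minimum, by 0.8 kcal/mol: the two values count as about the same.

And enthalpy? Here you read a barrier that comes to 16.4 kcal/mol in enthalpy above the reactant at its lowest located minimum at ωB97M-V/def2-TZVP//B3LYP-D3(BJ)/def2-SVP in the gas phase. Going from electronic energy to enthalpy at B3LYP-D3(BJ)/def2-SVP in the gas phase moves the barrier, counted from the reactant at its lowest located minimum, by 0.2 kcal/mol: the two values count as about the same.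

Now free energy in the harmonic treatment: the step carries a barrier that comes to 19.1 kcal/mol in free energy (harmonic, 1 atm) above the reactant at its lowest located minimum at ωB97M-V/def2-TZVP//B3LYP-D3(BJ)/def2-SVP in the gas phase. Going from electronic energy to free energy (harmonic, 1 atm) at B3LYP-D3(BJ)/def2-SVP in the gas phase raises the barrier, counted from the reactant at its lowest located minimum, by 2.5 kcal/mol.

What if you treat the low modes after Grimme? The step then carries a barrier that comes to 18.6 kcal/mol in free energy (low modes after Grimme, 1 atm) above the reactant at its lowest located minimum at ωB97M-V/def2-TZVP//B3LYP-D3(BJ)/def2-SVP in the gas phase. Going from electronic energy to free energy (low modes after Grimme, 1 atm) at B3LYP-D3(BJ)/def2-SVP in the gas phase raises the barrier, counted from the reactant at its lowest located minimum, by 2.0 kcal/mol.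

For a dissolved species, the standard state of a free energy is the fixed concentration at which that free energy is quoted. Put on that footing, the harmonic treatment gives a barrier that comes to 19.1 kcal/mol in free energy (harmonic, 1 M) above the reactant at its lowest located minimum at ωB97M-V/def2-TZVP//B3LYP-D3(BJ)/def2-SVP in the gas phase. With the low modes after Grimme you read a barrier that comes to 18.6 kcal/mol in free energy (low modes after Grimme, 1 M) above the reactant at its lowest located minimum at ωB97M-V/def2-TZVP//B3LYP-D3(BJ)/def2-SVP in the gas phase.

Now hold the geometries and change the level of theory. On the geometries optimised at B3LYP-D3(BJ)/def2-SVP, the saddle point's and those of the minima on both sides, the barrier in electronic energy above the reactant at its lowest located minimum in the gas phase comes to 12.6 kcal/mol at B3LYP-D3(BJ)/def2-SVP, 14.2 kcal/mol at B3LYP/6-31G(d), 15.9 kcal/mol at ωB97X-D/def2-TZVP and 16.6 kcal/mol at ωB97M-V/def2-TZVP. How far does each level move the number from the geometry's own level? Going from B3LYP-D3(BJ)/def2-SVP to B3LYP/6-31G(d)//B3LYP-D3(BJ)/def2-SVP, in electronic energy in the gas phase, raises the barrier, counted from the reactant at its lowest located minimum, by 1.6 kcal/mol. Going from B3LYP-D3(BJ)/def2-SVP to ωB97X-D/def2-TZVP//B3LYP-D3(BJ)/def2-SVP, in electronic energy in the gas phase, raises the barrier, counted from the reactant at its lowest located minimum, by 3.3 kcal/mol.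

Where does the step lead? The step has a reaction energy that comes to -23.3 kcal/mol in electronic energy between the minima at the two ends of the path at B3LYP-D3(BJ)/def2-SVP in the gas phase. The step has a reaction energy that comes to -25.1 kcal/mol in electronic energy between the minima at the two ends of the path at ωB97M-V/def2-TZVP//B3LYP-D3(BJ)/def2-SVP in the gas phase.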